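What sits at the reacting atoms, straight from the drawing: `[CH:9]#[N+:2][NH-:6].COC[CH:4]=[CH2:5]>>COC[C@H:4]1[NH:6][N:2]=[CH:9][CH2:5]1`. The step drawn here, read from left to right, is a 1,3-dipolar cycloaddition of a nitrile imine to an alkene. On the nitrile imine, hydrogen is the only substituent at either end: C9 bears one hydrogen, N6 bears one hydrogen and the formal negative charge, and N2 between them carries the formal positive charge. In the alkene, C4 bears a methoxymethyl group and C5 is an unsubstituted methylene end. C9-C5 forms and N6-C4 forms, joining the two molecules. C9-N2 drops to a double bond, and C4-C5 drops to a single bond. New in the product is a five-membered ring with both formal charges gone: C4 is now a stereocentre, and C5 is a ring methylene between C4 and C9. Gas phase, electronic energies, barriers from the separated molecules; the geometries come from B3LYP-D3(BJ)/def2-SVP. This step's barrier is 9.6 kcal/mol at B3LYP/def2-SVP and 3.8 kcal/mol at B3LYP-D3(BJ)/def2-SVP: it moves by -5.8 kcal/mol. Eight of ten of the 175 steps of its class computed alike show a move between -8.0 kcal/mol and -5.7 kcal/mol, with a median of -6.6 kcal/mol: this step lies inside that span. Take the barrier at B3LYP/def2-SVP of a next step computed alike and add the median of its class; the barrier at B3LYP-D3(BJ)/def2-SVP should lie within 1.4 kcal/mol of that: in the class itself that held for eight of ten or more of the steps. This step's own barriers, 9.6 kcal/mol at B3LYP/def2-SVP and 3.8 kcal/mol at B3LYP-D3(BJ)/def2-SVP, differ by 5.8 kcal/mol; once the median is added the distance is 0.8 kcal/mol (the sum: 3.0 kcal/mol): within the allowance. This step is itself among the 175 steps counted.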